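How high is the barrier for this turn? I go to the drawing first.

`n1[n:7][c:6](sc1-c1ccc(cc1)Cl)[NH:1][C:2](=[O:5])[c:3]1cc(ccc1O)Br`

The neural network potential OrbMol v2 yielded structures and energies. I name the parts one by one. C2 carries the carbonyl oxygen O5, and C2 is bonded to C3 of a benzene ring. That ring holds a hydroxy group on the carbon beside C3. It holds a bromine across the ring from the hydroxy. N1 carries H1 and C6. C6 sits in a thiadiazole ring, bonded to sulfur and to N7. The far carbon of that ring bears a chlorophenyl group. The moving part is C2-N1. What happens here is a turn around the bond from carbon to nitrogen in an N-aryl amide. On the carbonyl end of this bond I see O5 and the benzene ring. On the nitrogen end I see H1 and the thiadiazole.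

The drawing leaves me with questions. Where do H1 and C6 go? Does N1 keep its bonds in one plane, or does it fold? Does C2-N1 stretch on the way up? Does the thiadiazole stay still on its own bond? How much does the climb cost, and where does the end lie against the start?

I follow the sides first. C6 and H1 trade places: C6 is on the side of O5 at the outset, H1 at the finish. The dihedral angle O5-C2-N1-H1 goes from about -175° through 75° at the top to about 5°. At the outset the torsion angle O5-C2-N1-C6 is about 0°, at the top -59°, at the finish about -145°. At the top both groups on N1 lean toward O5, one on each face of the carbonyl plane.

Next I check the fold. The sum of the three bond angles at N1 goes from 360° at the outset to about 340° at the top and to 353° at the finish.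

Then I read the bond lengths. C2-N1 goes from 1.36 Å at the outset to 1.45 Å at the top and to 1.39 Å at the finish. C2-C3 reads 1.46 Å at the top, against 1.48 Å at the outset and 1.48 Å at the finish.

Now I look at the thiadiazole end. N1-C6 turns as well on the way. At the outset the twist about N1-C6 (zero when flat) is about 5°, at the top about 35°, at the finish about 35°.

The shapes are done, and I turn to the energies. The potential aims to copy ωB97M-V in def2-TZVPD. I take the numbers in order. Gas-phase electronic energy is meant, counted from the first minimum. The climb costs a 16.4 kcal/mol barrier. The barrier comes from one initial conformer. The step ends 7.6 kcal/mol above its start. Just one of the two ways over the top was followed. Last, I write down a barrier of 8.8 kcal/mol for the way back.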